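Fluoro member: `O=[C:5]1[CH2:6][C:3](F)(F)[CH2:8]1>>O=[C:5]=[CH2:6].F[C:3](F)=[CH2:8]`. Cyclopropyl member: `O=[C:5]1[CH2:6][C:3](C2CC2)(C2CC2)[CH2:8]1>>O=[C:5]=[CH2:6].C1CC1[C:3](C1CC1)=[CH2:8]`.

The two reactions shown share their class: either one, taken from left to right as drawn, is a [2+2] cycloreversion of a cyclobutanone to a ketene and an alkene.

One swap between the two structures: the fluoro member carries two fluorine atoms on C3, and the cyclopropyl member carries two cyclopropyl rings there, each bonded to C3 through one of its ring carbons. Left-hand side, for both members: one molecule, with a four-membered ring of C5, C6, C3 and C8, and C5 as the carbonyl carbon. Right-hand side, for both: two molecules, the ketene, which holds C5 and C6, and an alkene, which holds C3 and C8. The bond changes are the same in both members. C6-C3 breaks and C8-C5 breaks. C6-C5 rises to a double bond, and C3-C8 rises to a double bond. The changed group sits directly on one of the atoms whose bonds change. On the left-hand side, it stands on ring atom C3, next to C6 and C8 and across the ring from C5. On the right-hand side, it stands on the alkene carbon C3, at the double bond to C8. The ketene carries none of it and is the identical molecule for both members.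

Either member's reaction energy is a difference between the separate, relaxed molecules of the two sides: right-hand side less left-hand side; only the kind of energy changes; level and medium stay B3LYP-D3(BJ)/def2-SVP and the gas phase; the four numbers rest on the structures optimised at B3LYP-D3(BJ)/def2-SVP, on which the harmonic frequencies are computed at the same level; lower means further towards the negative; at 1.0 kcal/mol or less apart, two reaction energies are too close to call; each free energy is that of ideal gases at 1 atm and 298.15 K; two product molecules have more free motion than the one reactant had, and only the free energy counts that gain of entropy. The fluoro member has a reaction energy of 29.8 kcal/mol in electronic energy, the cyclopropyl member one of 24.8 kcal/mol: the cyclopropyl member is lower in reaction energy by 5.0 kcal/mol. In free energy the reaction energy of the fluoro member is 14.5 kcal/mol and that of the cyclopropyl member 8.1 kcal/mol: the cyclopropyl member is lower in reaction energy by 6.4 kcal/mol. Run the cyclopropyl member's reaction forwards and the fluoro member's backwards, on paper: the energy of that exchange is the cyclopropyl member's reaction energy less the fluoro member's. The shifts from electronic energy to free energy are -15.3 kcal/mol (the fluoro member) and -16.7 kcal/mol (the cyclopropyl member); that takes the difference from -5.0 kcal/mol to -6.4 kcal/mol: a change of 1.4 kcal/mol. From 48 reactions of this class 49 pairs were formed and counted: the median sizes are 16.2 kcal/mol for the shift of a reaction energy and 0.4 kcal/mol for the change of a difference; in eight pairs out of ten the change stays at 0.7 kcal/mol or less; a lower member can be named in electronic energy in 38 pairs: in free energy the same member is lower in 38, the other in none, and the call is too close in none; that count includes this pair. For one more pair from the class, the difference in electronic energy serves as the estimate in free energy, to within 0.7 kcal/mol eight times out of ten; the lower member stays the lower in 38 of 38 pairs that can be ranked; single reaction energies are shifted at least twice as much, 16.2 kcal/mol against 0.4 kcal/mol in the median; agreement between the two settings is counted; the accuracy of the harmonic treatment is a separate matter. The rule, applied to this pair, misses by 1.4 kcal/mol, outside the 0.7 kcal/mol allowed; and the cyclopropyl member keeps the lower reaction energy from electronic energy to free energy.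

How often such an estimate holds was counted on some computed cases of the class; for further cases it may hold less often.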